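What happens, bond by bond, in the step `CC[S@@:1](=O)[O:7][CH2:8][C:3]#[C:5]Cc1ccccc1>>CC[S:1](=O)(=[O:7])[C:5](Cc1ccccc1)=[C:3]=[CH2:8]`, and how high is its barrier?

The ring in which the bonds change has five atoms: S1, O7, C8, C3 and C5. S1 carries the ethyl group and a doubly bonded oxygen. O7 links S1 to the methylene carbon C8, and C8 stands on the alkyne carbon C3. The other alkyne carbon, C5, bears the benzyl group.

The step drawn here, read from left to right, is a [2,3] rearrangement of a propargyl sulfinate to an allenyl sulfone.

Reading the two drawings against each other, C5-S1 forms and C8-O7 breaks. C3-C8 rises to a double bond, O7-S1 rises to a double bond, and C5-C3 drops from a triple to a double bond. This leaves C3 as the central carbon of the allene and S1 as the sulfur of a sulfone.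

Is there an intermediate between the breaking and the forming of these bonds? The path runs in one stage.

How long are the two bonds at the saddle point? The optimised structure has lengths of 1.92 Å for C5-S1 and 1.65 Å for C8-O7 at the transition state. For comparison, the ends of the path have C8-O7 at 1.43 Å at the reactant end of the path and C5-S1 at 1.82 Å at the product end of the path.

By bond order is meant the Wiberg bond order in the IAO basis, by charge the IAO charge, at B3LYP-D3(BJ)/def2-SVP. Which of the two bonds has come further? C5-S1 stands at 88% of its change in bond order at the transition state, and C8-O7 stands at 32% of its change in bond order. Along the path C8-O7 lags behind C5-S1. Where, then, does the saddle point lie between reactant and product? On average the two forming and breaking bonds stand at 60% of their change in bond order at the transition state, and the transition state is central.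

The saddle point has a single imaginary frequency of 249i cm-1. Which of the two bonds stretches in that mode? Of the stretching of the two forming and breaking bonds in the imaginary mode, C8-O7 makes up 98%.

What becomes of the charge on the two atoms of the new bond? S1 has 1.22 e on S1 at the reactant end of the path and 1.67 e on S1 at the transition state. C5 has -0.04 e on C5 at the reactant end of the path and -0.20 e on C5 at the transition state.

That leaves the energies. What follows is free energy (harmonic, 1 M) at ωB97M-V/def2-TZVP on geometries from B3LYP-D3(BJ)/def2-SVP in the gas phase, with each barrier counted from the minimum at the reactant end of the path, wherever nothing else is named. How high is the climb? The calculation puts it at a barrier of 25.8 kcal/mol at ωB97M-V/def2-TZVP//B3LYP-D3(BJ)/def2-SVP in the gas phase, in free energy (harmonic, 1 M), above the minimum at the reactant end of the path. Where does the step end? It closes with a -13.4 kcal/mol reaction energy at ωB97M-V/def2-TZVP//B3LYP-D3(BJ)/def2-SVP in the gas phase, in free energy (harmonic, 1 M), between the minima at the two ends of the path.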